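Which bonds have to be made and broken in `CC(C)/[C:9](C)=[S+:8]/[O-:3].COC(=O)[CH:2]=[CH2:4]>>COC(=O)[C@H:2]1[C@@:9](C)(C(C)C)[S:8][O:3][CH2:4]1`?

Two bonds have to be made, C9-C2 and O3-C4, and none is drawn as breaking outright: C9-S8 drops to a single bond, and C2-C4 drops to a single bond.

As drawn, from left to right, this step is a 1,3-dipolar cycloaddition of a sulfine (a thiocarbonyl oxide) to an alkene.

This sulfine has two forms, and this step starts from the one with the larger group on carbon across from the oxygen; its barrier and reaction energy count from that form alone.

Now look at each partner as drawn. The sulfine `C/[C:9](=[S+:8]\[O-:3])C(C)C` has C9 carrying a methyl group and an isopropyl group and joined by a double bond to S8. S8 bears a formal positive charge and is bonded to O3, which bears a formal negative charge. The alkene `[CH2:4]=[CH:2]C(=O)OC` has C2 carrying one hydrogen and a methyl ester group, while C4 is a methylene end with two hydrogens. In the product `COC(=O)[C@@H:2]1[CH2:4][O:3][S:8][C@:9]1(C)C(C)C`, the new bonds close a five-membered ring that runs through C2, C9, S8, O3 and C4. C9 now bears the methyl group, the isopropyl group, S8 and C2, and it is a stereocentre, as is C2, which keeps its ester group and hydrogen. S8 and O3 carry no formal charge.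

One level throughout, B3LYP-D3(BJ)/def2-SVP, gas phase, geometries and harmonic frequencies included; in this class two molecules meet at the saddle point; each barrier is taken from the separated molecules. To the electronic barrier is added the change in zero-point energy, the energy that a molecule's vibrations keep even at absolute zero. This step has an electronic barrier of 7.1 kcal/mol; with zero-point energy it stands at 9.1 kcal/mol: a correction of +2.0 kcal/mol. 491 of this class's steps give a median correction of +1.5 kcal/mol; their middle four fifths span +1.3 kcal/mol to +1.8 kcal/mol; the step told here lies over that range. With 1.5 kcal/mol added, the electronic barrier met the barrier with zero-point energy within 0.3 kcal/mol in at least four of five counted steps; the same serves for a further step of the class. For this step the sum is 8.6 kcal/mol, the computed barrier 9.1 kcal/mol: a gap of 0.5 kcal/mol, outside the margin.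

How often such an estimate holds was counted on some computed cases of the class; for further cases it may hold less often.

A basis as small as def2-SVP describes oxidised sulfur poorly. With the geometries unchanged, a better level, ωB97M-V/def2-TZVP, gives this step an electronic barrier of 18.7 kcal/mol.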